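As drawn, `Br[C:1]#[N+:5][O-:9].COc1ccc(/[N:7]=[CH:3]/C)cc1>>COc1ccc([N:7]2[C:1](Br)=[N:5][O:9][C@@H:3]2C)cc1` places a bromine atom on C1 of the nitrile oxide, where C1 is triply bonded to N5, the positively charged nitrogen, and N5 carries the negatively charged oxygen O9. On the imine side, N7 bears a phenyl ring with a methoxy group para to N7, and C3, doubly bonded to N7, bears a methyl group and a hydrogen. As drawn, from left to right, this step is a 1,3-dipolar cycloaddition of a nitrile oxide to an imine. Two bonds form, C1-N7 and O9-C3, while C1-N5 drops to a double bond and N7-C3 drops to a single bond. The product therefore holds a ring of five atoms, N7, C1, N5, O9 and C3, with the bromine still on C1 and the methyl group still on C3.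

The saddle point and the minima on both sides were optimised at B3LYP-D3(BJ)/def2-SVP, and every other level in this account is a single point on those geometries. How high is the barrier of this step at each level? How far, and in which direction, does each number lie from the value at the level of the geometry? The setting, unless another is named: electronic energy, B3LYP-D3(BJ)/def2-SVP, the gas phase, with a barrier measured from the separated molecules.

Take the shifts in turn, beginning with another functional on the same basis set: set against B3LYP-D3(BJ)/def2-SVP, PBE0-D3(BJ)/def2-SVP//B3LYP-D3(BJ)/def2-SVP moves the barrier, counted from the separated molecules, by 1.0 kcal/mol: the two values count as about the same; both barriers are in electronic energy in the gas phase. Next the functional stays and the basis set changes: set against B3LYP-D3(BJ)/def2-SVP, PBE0-D3(BJ)/def2-TZVP//B3LYP-D3(BJ)/def2-SVP raises the barrier, counted from the separated molecules, by 3.1 kcal/mol; both barriers are in electronic energy in the gas phase. A third functional on that basis set comes after it: set against B3LYP-D3(BJ)/def2-SVP, ωB97X-D/def2-TZVP//B3LYP-D3(BJ)/def2-SVP raises the barrier, counted from the separated molecules, by 6.9 kcal/mol; both barriers are in electronic energy in the gas phase. The remaining two levels share one basis set. For the first of them, set against B3LYP-D3(BJ)/def2-SVP, B3LYP/6-31G(d)//B3LYP-D3(BJ)/def2-SVP raises the barrier, counted from the separated molecules, by 6.4 kcal/mol; both barriers are in electronic energy in the gas phase. For the second, set against B3LYP-D3(BJ)/def2-SVP, B3LYP-D3(BJ)/6-31G(d)//B3LYP-D3(BJ)/def2-SVP lowers the barrier, counted from the separated molecules, by 2.4 kcal/mol; both barriers are in electronic energy in the gas phase.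

Now the barriers themselves, in the same order of levels. The starting value is a 2.7 kcal/mol barrier above the separated molecules, in electronic energy at B3LYP-D3(BJ)/def2-SVP in the gas phase. The first single point yields a 3.7 kcal/mol barrier above the separated molecules, in electronic energy at PBE0-D3(BJ)/def2-SVP//B3LYP-D3(BJ)/def2-SVP in the gas phase. The second comes out with a 5.8 kcal/mol barrier above the separated molecules, in electronic energy at PBE0-D3(BJ)/def2-TZVP//B3LYP-D3(BJ)/def2-SVP in the gas phase. The third has a 9.6 kcal/mol barrier above the separated molecules, in electronic energy at ωB97X-D/def2-TZVP//B3LYP-D3(BJ)/def2-SVP in the gas phase. The fourth stands at a 9.1 kcal/mol barrier above the separated molecules, in electronic energy at B3LYP/6-31G(d)//B3LYP-D3(BJ)/def2-SVP in the gas phase. The fifth carries two barriers, a 0.3 kcal/mol barrier above the separated molecules, in electronic energy at B3LYP-D3(BJ)/6-31G(d)//B3LYP-D3(BJ)/def2-SVP in the gas phase and a 9.1 kcal/mol barrier above the complex of the two partners, in electronic energy at B3LYP-D3(BJ)/6-31G(d)//B3LYP-D3(BJ)/def2-SVP in the gas phase. The depth of the complex is no sharp number here: in a double-zeta basis close partners borrow each other's basis functions, and that lowers both the complex and the transition state by a few kcal/mol against the separated molecules.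

What energy belongs to the whole step, from the separated reactants to the product? The calculation starts from a -45.3 kcal/mol reaction energy between the separate, relaxed molecules of the two sides, in electronic energy at B3LYP-D3(BJ)/def2-SVP in the gas phase. The first two single points come to a -51.1 kcal/mol reaction energy between the separate, relaxed molecules of the two sides, in electronic energy at PBE0-D3(BJ)/def2-SVP//B3LYP-D3(BJ)/def2-SVP in the gas phase and a -48.8 kcal/mol reaction energy between the separate, relaxed molecules of the two sides, in electronic energy at PBE0-D3(BJ)/def2-TZVP//B3LYP-D3(BJ)/def2-SVP in the gas phase. The third has a -47.0 kcal/mol reaction energy between the separate, relaxed molecules of the two sides, in electronic energy at ωB97X-D/def2-TZVP//B3LYP-D3(BJ)/def2-SVP in the gas phase. The last two yield a -40.9 kcal/mol reaction energy between the separate, relaxed molecules of the two sides, in electronic energy at B3LYP/6-31G(d)//B3LYP-D3(BJ)/def2-SVP in the gas phase and a -49.2 kcal/mol reaction energy between the separate, relaxed molecules of the two sides, in electronic energy at B3LYP-D3(BJ)/6-31G(d)//B3LYP-D3(BJ)/def2-SVP in the gas phase.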